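The forecaster could see the two drawn structures, the list of bonds that change and the chair shape of the ring of six reacting atoms; it could see no energy, no distance and no bond order. The starting material is `Fc1ccc(/[CH:2]=[CH:7]\[CH2:5][O:3][CH:4]=[CH2:8])cc1`, an allyl vinyl ether whose allyl end carries a fluorophenyl ring on C2. The product is `Fc1ccc([C@@H:2]([CH2:8][CH:4]=[O:3])[CH:7]=[CH2:5])cc1`, an aldehyde with a terminal vinyl group. Reading one drawing against the other, C8-C2 forms and O3-C5 breaks. C4-O3 rises to a double bond and so does C5-C7. C8-C4 drops to a single bond, and C7-C2 does likewise.

From there the forecaster reasoned toward a barrier. It thought that the unsubstituted parent gave a fair starting value. The forecaster argued that the aryl ring on C2 would give up its conjugation with the moving double bond, which should add some cost. It reasoned that the same ring should steady positive charge on the allyl part as the carbon-oxygen bond stretches, and it judged that this help would outweigh the cost. The barrier was therefore expected to sit slightly below the parent's. As to the geometry, the forecaster reasoned that turning a vinyl ether into a carbonyl group should release a good deal of energy. It inferred that the transition state should then look like the starting material. It pictured the breaking bond as running ahead of the forming one, so that the new carbon-carbon contact would still be long and the carbon-oxygen bond clearly stretched.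

Now to the computed geometry. O3-C5 is an ordinary ether bond in the starting material, and the optimised structures have O3-C5 measuring 1.42 Å at the reactant end of the path and O3-C5 measuring 1.98 Å at the transition state. On this distance, the forecast of 1.90 Å for O3-C5 came out 0.08 Å too short, which counts as a hit. The new bond is the other thing to look at in the chair: the calculation finds C8-C2 measuring 2.42 Å, on the way to C8-C2 measuring 1.55 Å at the product end of the path. The blind forecast of 2.30 Å for C8-C2 at the transition state came out 0.12 Å too short, which counts as a hit.

How high is the climb to this point? A word on conventions: what follows is electronic energy at B3LYP-D3(BJ)/def2-SVP in the gas phase wherever nothing else is named, with each barrier counted from the reactant at its lowest located minimum. The rearrangement comes out with a barrier of 30.6 kcal/mol in electronic energy above the reactant at its lowest located minimum at B3LYP-D3(BJ)/def2-SVP in the gas phase. For the height, then, the blind forecast of 28.0 kcal/mol for the barrier in electronic energy above the reactant at its lowest located minimum at B3LYP-D3(BJ)/def2-SVP in the gas phase came out 2.6 kcal/mol too low. The other side of the hill shows a reaction energy in electronic energy between the separate, relaxed molecules of the two sides at B3LYP-D3(BJ)/def2-SVP in the gas phase that comes to -13.6 kcal/mol.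

What remains is where along the way the saddle point sits. For this, the bond orders are of Wiberg's kind, in the IAO basis and the charges are IAO charges. O3-C5 stands at 60% of its change in bond order at the transition state, and C8-C2 stands at 29% of its change in bond order. On average the two forming and breaking bonds stand at 44% of their change in bond order. Regarding the position, the blind forecast that the transition state would be early does not hold: the transition state is central.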